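In `CO[B:9](OC)[CH2:5]/[CH:3]=[CH:6]/Cl.FC(F)C[CH:8]=[O:4]>>CO[B:9](OC)[O:4][C@@H:8](CC(F)F)[C@H:6](Cl)[CH:3]=[CH2:5]`, the bonds to be made are C6-C8 and B9-O4, and the bond to be broken is C5-B9. The step drawn here, read from left to right, is an allylboration of an aldehyde. One reactant, `CO[B:9]([CH2:5]/[CH:3]=[CH:6]/Cl)OC`, has B9 bonded to two methoxy groups and to the methylene carbon C5; C5 is bonded to C3, and C3 is double-bonded to C6, which bears a chlorine atom and a hydrogen. The double bond is drawn trans, with C5 and the chlorine on opposite sides of it. The other reactant, `[O:4]=[CH:8]CC(F)F`, has its carbonyl group in C8 and O4; C8 bears a hydrogen and a methylene group, and that methylene group is bonded to a carbon with two fluorine atoms and a hydrogen. C6-C8 joins the chlorine-bearing carbon to the carbonyl carbon, and O4-C8 drops to a single bond. C3-C5 rises to a double bond, and C6-C3 drops to a single bond. In the product, `[CH2:5]=[CH:3][C@@H:6](Cl)[C@H:8](CC(F)F)[O:4][B:9](OC)OC`, C5 is a terminal methylene carbon; C6 carries the chlorine, a hydrogen, C3 and C8; C8 carries O4, a hydrogen, C6 and the difluoroethyl chain; and B9 is bonded to three oxygen atoms, O4 and the two of the methoxy groups. The product is drawn with a defined configuration at C6 and at C8. At the saddle point the reacting atoms B9, O4, C8, C6, C3 and C5 form a ring of six atoms, lying roughly as in the boat form of cyclohexane. The barriers told here are electronic energies, all at B3LYP-D3(BJ)/def2-SVP; the zero of every barrier is the separated molecules; every structure stays as optimised in the gas phase; a solvent model changes the energy alone. The barrier of this step is 6.7 kcal/mol in the gas phase, 8.3 kcal/mol in a conductor-like polarizable continuum model of toluene: a change of +1.6 kcal/mol. Among the steps counted for the class, 56 in all, this change of medium moves the barrier by +0.7 kcal/mol in the median; +0.4 kcal/mol to +1.3 kcal/mol covers eight of ten steps; this step is one of the counted; it lies above that span. When a further step of the class is taken up, the barrier in the gas phase plus 0.7 kcal/mol serves as the estimate of the one in the conductor-like model of toluene; the margin that goes with the estimate is 0.6 kcal/mol, the farthest that the span runs from its median; what the margin covers is the shift's spread among the counted steps, not a model's error; the margin of this class is larger than half of its median shift (0.6 kcal/mol against 0.7 kcal/mol): in eight of ten counted steps the barrier shifts the same way, by +0.4 kcal/mol at one end and +1.3 kcal/mol at the other. Carried out on this step, the rule gives 6.7 kcal/mol plus 0.7 kcal/mol, that is 7.4 kcal/mol, while the conductor-like model of toluene gives 8.3 kcal/mol, a distance of 0.9 kcal/mol, outside the margin; without the 0.7 kcal/mol of the rule the gap is 1.6 kcal/mol.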